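`CC[C@:2]1(C2CCCC2)[CH2:6][C:7](=O)[O:5]1`

Look at what sits on C2: an ethyl group and a cyclopentyl group, and beside them the ring oxygen O5 and the ring methylene C6. Next to C6 stands C7, a carbonyl carbon, and C7 is also bonded to O5. You are looking at a molecule with a ring of four atoms. The step as drawn runs `CC[C@:2]1(C2CCCC2)[CH2:6][C:7](=O)[O:5]1>>CC[C:2](C1CCCC1)=[O:5].O=[C:7]=[CH2:6]`.

As drawn, from left to right, this step is a [2+2] cycloreversion of a beta-lactone to a ketene and a carbonyl compound.

What changes? Read it off the two sides: C6-C2 breaks and O5-C7 breaks, while C2-O5 rises to a double bond and C6-C7 rises to a double bond. And where do the structures come from? The saddle point and the minima on both sides were optimised at B3LYP-D3(BJ)/def2-SVP, and every other level you meet today is a single point on those structures. So what is open? How high is the barrier at each level? What is the reaction energy at each? And how far does each level stand from the one that produced the structures?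

The level is B3LYP-D3(BJ)/def2-SVP in the gas phase and the energies are given in electronic energy, unless something else is named; a barrier is counted from the reactant at its lowest located minimum.

How high, then? Start with the level that produced the structures, where the calculation finds a barrier of 51.3 kcal/mol in electronic energy above the reactant at its lowest located minimum at B3LYP-D3(BJ)/def2-SVP in the gas phase. What happens when you change only the basis set? You get a barrier of 48.5 kcal/mol in electronic energy above the reactant at its lowest located minimum at B3LYP-D3(BJ)/def2-TZVP//B3LYP-D3(BJ)/def2-SVP in the gas phase. Now take a different method and a different name on your list. For this saddle point you have a barrier of 54.1 kcal/mol in electronic energy above the reactant at its lowest located minimum at PBE0-D3(BJ)/def2-TZVP//B3LYP-D3(BJ)/def2-SVP in the gas phase. Then comes a barrier of 56.1 kcal/mol in electronic energy above the reactant at its lowest located minimum at M06-2X/6-311+G(d,p)//B3LYP-D3(BJ)/def2-SVP in the gas phase. Two names remain. The computed value for the next one is a barrier of 57.5 kcal/mol in electronic energy above the reactant at its lowest located minimum at ωB97X-D/6-311+G(d,p)//B3LYP-D3(BJ)/def2-SVP in the gas phase. The closing name brings a barrier of 56.0 kcal/mol in electronic energy above the reactant at its lowest located minimum at ωB97M-V/def2-TZVP//B3LYP-D3(BJ)/def2-SVP in the gas phase.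

Now turn to the two sides of the step. What separates them? You find a reaction energy of 27.4 kcal/mol in electronic energy between the separate, relaxed molecules of the two sides at B3LYP-D3(BJ)/def2-SVP in the gas phase, and beside it a reaction energy of 21.5 kcal/mol in electronic energy between the separate, relaxed molecules of the two sides at B3LYP-D3(BJ)/def2-TZVP//B3LYP-D3(BJ)/def2-SVP in the gas phase. Take the next pair of names and you have a reaction energy of 30.9 kcal/mol in electronic energy between the separate, relaxed molecules of the two sides at PBE0-D3(BJ)/def2-TZVP//B3LYP-D3(BJ)/def2-SVP in the gas phase and a reaction energy of 27.5 kcal/mol in electronic energy between the separate, relaxed molecules of the two sides at M06-2X/6-311+G(d,p)//B3LYP-D3(BJ)/def2-SVP in the gas phase. The closing pair brings a reaction energy of 28.7 kcal/mol in electronic energy between the separate, relaxed molecules of the two sides at ωB97X-D/6-311+G(d,p)//B3LYP-D3(BJ)/def2-SVP in the gas phase and a reaction energy of 28.4 kcal/mol in electronic energy between the separate, relaxed molecules of the two sides at ωB97M-V/def2-TZVP//B3LYP-D3(BJ)/def2-SVP in the gas phase.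

Back to the saddle point, then, and to the third question. Go through the names in the same order, and keep your pencil on the barrier. To begin, in electronic energy in the gas phase, the change from B3LYP-D3(BJ)/def2-SVP to B3LYP-D3(BJ)/def2-TZVP//B3LYP-D3(BJ)/def2-SVP lowers the barrier, counted from the reactant at its lowest located minimum, by 2.8 kcal/mol. Next in line, in electronic energy in the gas phase, the change from B3LYP-D3(BJ)/def2-SVP to PBE0-D3(BJ)/def2-TZVP//B3LYP-D3(BJ)/def2-SVP raises the barrier, counted from the reactant at its lowest located minimum, by 2.8 kcal/mol. Then, in electronic energy in the gas phase, the change from B3LYP-D3(BJ)/def2-SVP to M06-2X/6-311+G(d,p)//B3LYP-D3(BJ)/def2-SVP raises the barrier, counted from the reactant at its lowest located minimum, by 4.8 kcal/mol. Subsequently, in electronic energy in the gas phase, the change from B3LYP-D3(BJ)/def2-SVP to ωB97X-D/6-311+G(d,p)//B3LYP-D3(BJ)/def2-SVP raises the barrier, counted from the reactant at its lowest located minimum, by 6.2 kcal/mol. And for the closing name, in electronic energy in the gas phase, the change from B3LYP-D3(BJ)/def2-SVP to ωB97M-V/def2-TZVP//B3LYP-D3(BJ)/def2-SVP raises the barrier, counted from the reactant at its lowest located minimum, by 4.7 kcal/mol.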